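`CC[N+:7](=[CH2:4])[O-:2].FC(F)(F)[C:8]#[CH:3]>>CC[N:7]1[CH2:4][C:8](C(F)(F)F)=[CH:3][O:2]1`

`C1CC1[N+:7](=[CH2:4])[O-:2].FC(F)(F)[C:8]#[CH:3]>>FC(F)(F)[C:8]1=[CH:3][O:2][N:7](C2CC2)[CH2:4]1`

Taken from left to right as drawn, each of the two reactions is a 1,3-dipolar cycloaddition of a nitrone to an alkyne.

In the ethyl member and the cyclopropyl member alike, the left-hand side holds the same alkyne, whose terminal carbon C3 carries hydrogen and whose inner carbon C8 carries the trifluoromethyl group. Beside it stands a nitrone in which N7, formally positive, is double-bonded to the methylene carbon C4 and single-bonded to O2, formally negative. The right-hand side of each reaction holds one molecule, built around a five-membered ring of N7, C4, C8, C3 and O2. Two bonds form, C4-C8 and O2-C3, and these close the ring. The triple bond is gone: C8-C3 drops to a double bond. The nitrogen-carbon double bond is gone as well: C4-N7 drops to a single bond. The formal charges on N7 and O2 are absent from the right-hand side. The one group that is changed is the substituent on N7: an ethyl group in the ethyl member, and a cyclopropyl group, joined through one of its ring carbons, in the cyclopropyl member. On the left-hand side this group stands directly on N7, an atom whose bonds change. On the right-hand side it stands on that same atom, now a ring nitrogen between C4 and O2.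

For both members the reaction energy is taken between the separate, relaxed molecules of the two sides, right-hand side less left-hand side; reaction energies are ranked with their signs, the more negative being the lower, and not ranked at 1.0 kcal/mol or less apart; the four reaction energies are electronic energies, computed for the gas phase; at neither level is a structure relaxed again: reactants and products stand as optimised at B3LYP-D3(BJ)/def2-SVP.

The reaction energies at B3LYP/def2-SVP are -51.8 kcal/mol (the ethyl member) and -53.4 kcal/mol (the cyclopropyl member), so that the cyclopropyl member lies 1.6 kcal/mol lower.

At B3LYP-D3(BJ)/def2-SVP, -58.1 kcal/mol is computed as the reaction energy of the ethyl member, -58.6 kcal/mol as that of the cyclopropyl member; the two differ by 0.5 kcal/mol: too close to call.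

Run the cyclopropyl member's reaction forwards and the ethyl member's backwards, on paper: the energy of that exchange is the cyclopropyl member's reaction energy less the ethyl member's.

Putting B3LYP-D3(BJ)/def2-SVP in place of B3LYP/def2-SVP shifts the ethyl member's reaction energy by -6.3 kcal/mol and the cyclopropyl member's by -5.2 kcal/mol; the difference between the two changes by 1.1 kcal/mol, from -1.6 kcal/mol to -0.5 kcal/mol.

In this class, where 482 pairs of 461 reactions are counted, a pair's difference changes by a median of 0.6 kcal/mol, against 6.6 kcal/mol for a reaction energy alone, both as sizes; in eight pairs out of ten the change is 1.2 kcal/mol or less; 345 pairs can be ranked at B3LYP/def2-SVP, and at B3LYP-D3(BJ)/def2-SVP the ranking is unchanged in 291, reversed in 1 and lost, as too close, in 53; this pair was itself counted for the class.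

On a further pair from this class, estimate the difference at B3LYP-D3(BJ)/def2-SVP by the one at B3LYP/def2-SVP; eight times out of ten the two lie within 1.2 kcal/mol; the ranking is kept in 291 of 345 ranked pairs; one reaction energy alone shifts by 6.6 kcal/mol in the median, at least double the 0.6 kcal/mol of a difference; whether either level is right in itself, these counts do not say.

Carried over unchanged, this pair's difference would be off by 1.1 kcal/mol, within the 1.2 kcal/mol allowed; at B3LYP/def2-SVP the lower reaction energy belongs to the cyclopropyl member; at B3LYP-D3(BJ)/def2-SVP the call is too close.

How often such an estimate holds was counted on some computed cases of the class; for further cases it may hold less often.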